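`CC(C)(C)[CH2:3][S:9][S@@:2](C)=[O:5]`

A tert-butyl group sits on the methylene carbon C3 and a methyl group on the sulfinyl sulfur S2 in the step as drawn: `CC(C)(C)[CH2:3][S:9][S@@:2](C)=[O:5]>>C[S:2][OH:5].CC(C)(C)[CH:3]=[S:9]`. As drawn, from left to right, this step is a syn elimination of a thiosulfinate over five centres, giving a thiocarbonyl compound and a sulfenic acid. The left side is one molecule, the thiosulfinate `C[S@@:2](=[O:5])[S:9][CH2:3]C(C)(C)C`, in which C3 is bonded to S9, S9 to S2, and S2 to O5 by a drawn double bond. H3 is one of the two hydrogens on C3, and S2 is drawn as a stereocentre with a defined configuration. The right side is two molecules: the sulfenic acid `C[S:2][OH:5]`, which holds S2, O5 and H3, and the thiocarbonyl compound `CC(C)(C)[CH:3]=[S:9]`, which holds C3 and S9. The new bond on the product side is H3-O5. Gone are H3-C3 and S9-S2, and the loss of S9-S2 is what separates the two product molecules. C3-S9 rises to a double bond. S2-O5 drops to a single bond. In the sulfenic acid, S2 is no longer drawn as a stereocentre. The geometries, the harmonic frequencies and the energies all come from one level, B3LYP-D3(BJ)/def2-SVP in the gas phase; the two reaction energies told here are taken between the separate, relaxed molecules of the two sides, as the product side's energy less the reactant side's; the class is one in which one molecule becomes two; each species counts as an ideal gas at 1 atm, 298.15 K. A correction of -14.4 kcal/mol leads from this step's reaction energy of 17.3 kcal/mol in electronic energy to 2.9 kcal/mol in free energy. One molecule ends as two, so vibration has turned into free motion: the entropy term alone comes to -12.7 kcal/mol; zero-point energy and thermal enthalpy make up the other -1.7 kcal/mol of the correction. Leaving the class aside and counting all 8,144 computed steps in which one molecule becomes two, none larger than 24 non-hydrogen atoms, the median correction is -15.1 kcal/mol, four in five from -17.1 kcal/mol to -13.3 kcal/mol; so a step of no known class is estimated by its electronic reaction energy less 15.1 kcal/mol, with 2.0 kcal/mol as the margin. That margin comes from the steps counted, most of which lose a small molecule, and does not hold for every class: many steps that split a molecule take off about 18 kcal/mol. In this one class 83 steps are counted: median correction -14.2 kcal/mol, four fifths of them between -15.4 kcal/mol and -13.5 kcal/mol; this step's own correction lies inside that range. On a further step of the class the estimate of the reaction energy in free energy is its electronic reaction energy less 14.2 kcal/mol, give or take 1.2 kcal/mol, that range's farthest reach from its median; a margin here is on the correction alone, not on the reaction energy's own accuracy. For this step the count of molecules alone leads to 2.2 kcal/mol, the calculation to 2.9 kcal/mol: a gap of 0.7 kcal/mol, inside the count's margin of 2.0 kcal/mol. By the class's median, 17.3 kcal/mol less 14.2 kcal/mol, the estimate for this step is 3.1 kcal/mol: a gap of 0.2 kcal/mol to the computed 2.9 kcal/mol, inside the class's margin of 1.2 kcal/mol; here the class's rule comes nearer.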